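The reactant `C[N:3]([CH2:2][CH:6]=[CH2:5])[C:9](C(F)F)=[CH2:7]` carries three groups on N3: a methyl group, the allyl chain that begins at C2, and the vinylic carbon C9. C9 in turn bears a difluoromethyl group and the methylene end C7. The allyl chain runs from C2 through C6 to the methylene end C5.

Which bonds must change to reach `C/[N:3]=[C:9](\C(F)F)[CH2:7][CH2:5][CH:6]=[CH2:2]`? C7-C5 forms and N3-C2 breaks. C9-N3 rises to a double bond, as does C2-C6, while C7-C9 drops to a single bond, and so does C6-C5. At the saddle point the reacting atoms form a ring of six atoms, a chair.

What would one expect from the structures alone? The forecaster reasoned that swapping the carbon-nitrogen single bond for a carbon-carbon one should pay a little. It thought that the new carbon-nitrogen double bond should pay much more. The difluoromethyl group was expected to weaken the hold of the nitrogen lone pair on the reactant, so the forecaster expected some additional release of energy. For the barrier, the forecaster argued that the lone pair should help the breaking bond. It reasoned that the difluoromethyl group would make C7 a weaker partner, so the barrier should sit somewhat above that of a plain case.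

How high is the saddle point? On the convention, what follows is electronic energy at ωB97M-V/def2-TZVP on geometries from B3LYP-D3(BJ)/def2-SVP in the gas phase wherever nothing else is named, with each barrier counted from the reactant at its lowest located minimum. The calculation gives a 39.3 kcal/mol barrier in electronic energy above the reactant at its lowest located minimum at ωB97M-V/def2-TZVP//B3LYP-D3(BJ)/def2-SVP in the gas phase. The blind forecast of 29.0 kcal/mol for the barrier in electronic energy above the reactant at its lowest located minimum at ωB97M-V/def2-TZVP//B3LYP-D3(BJ)/def2-SVP in the gas phase lies 10.3 kcal/mol under the calculated value.

Where does the product lie? The two sides are separated by a -5.0 kcal/mol reaction energy in electronic energy between the separate, relaxed molecules of the two sides at ωB97M-V/def2-TZVP//B3LYP-D3(BJ)/def2-SVP in the gas phase. As to this quantity, the blind forecast of -18.0 kcal/mol for the reaction energy in electronic energy between the separate, relaxed molecules of the two sides at ωB97M-V/def2-TZVP//B3LYP-D3(BJ)/def2-SVP in the gas phase lies 13.0 kcal/mol under the calculated value.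

What does the kind of energy do to the same saddle point? With vibrations included, going from electronic energy to electronic energy with zero-point energy at B3LYP-D3(BJ)/def2-SVP in the gas phase lowers the barrier, counted from the reactant at its lowest located minimum, by 1.3 kcal/mol. Next, going from electronic energy to enthalpy at B3LYP-D3(BJ)/def2-SVP in the gas phase lowers the barrier, counted from the reactant at its lowest located minimum, by 1.8 kcal/mol. The step further yields a 39.1 kcal/mol barrier in free energy (harmonic, 1 atm) above the reactant at its lowest located minimum at ωB97M-V/def2-TZVP//B3LYP-D3(BJ)/def2-SVP in the gas phase.

Soft vibrations can be handled differently. After Grimme, the entropy of each vibration lies between that of a harmonic oscillator and that of a free rotor, closer to the rotor the softer the vibration, while zero-point energy and enthalpy stay harmonic. Treated this way, the computed value is a 38.7 kcal/mol barrier in free energy (low modes after Grimme, 1 atm) above the reactant at its lowest located minimum at ωB97M-V/def2-TZVP//B3LYP-D3(BJ)/def2-SVP in the gas phase. At the other standard state stands a 38.7 kcal/mol barrier in free energy (low modes after Grimme, 1 M) above the reactant at its lowest located minimum at ωB97M-V/def2-TZVP//B3LYP-D3(BJ)/def2-SVP in the gas phase.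

What do other levels say on the same geometries? Side by side, with the saddle point and the minima on both sides kept as optimised at B3LYP-D3(BJ)/def2-SVP, the barrier in electronic energy above the reactant at its lowest located minimum in the gas phase comes to 35.5 kcal/mol at B3LYP-D3(BJ)/def2-SVP, 37.6 kcal/mol at PBE0-D3(BJ)/def2-SVP, 41.6 kcal/mol at ωB97X-D/def2-SVP and 39.3 kcal/mol at ωB97M-V/def2-TZVP.

Finally the medium. For the polar solvent, going from the gas phase to the SMD (solvation model based on density) continuum model of acetonitrile at B3LYP-D3(BJ)/def2-SVP, in electronic energy, moves the barrier, counted from the reactant at its lowest located minimum, by 0.9 kcal/mol, which counts as about the same. For the other, going from the gas phase to the SMD (solvation model based on density) continuum model of toluene at B3LYP-D3(BJ)/def2-SVP, in electronic energy, moves the barrier, counted from the reactant at its lowest located minimum, by 0.4 kcal/mol, which counts as about the same.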